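What I look at in `FC(F)(F)[C:5]1=[CH:2][CH:9]=[CH:3][C@H:7]1[SiH3:4]>>FC(F)(F)[C@:5]1([SiH3:4])[CH:2]=[CH:9][CH:3]=[CH:7]1` is which groups sit where. The ring has five carbons and two double bonds. C7 is the one ring carbon with four single bonds: it carries a hydrogen and the silyl group, whose silicon is Si4. Its neighbour C5 carries the trifluoromethyl group and no hydrogen, and has a double bond to C2. The other neighbour of C7 is C3, which carries one hydrogen and has a double bond to C9. C2 and C9 also carry one hydrogen each, and a single bond joins them.

Now the right-hand side. Si4 is bound to C5, so C5 is now the ring carbon with four single bonds, and it carries both the silyl group and the trifluoromethyl group. C7 keeps its hydrogen. Both sides hold the same atoms and neither carries a formal charge, so nothing is added or lost: one molecule rearranges to an isomer. The silyl group has moved by one ring position, between two carbons that are already bonded to each other. The three fluorines stay on their carbon, and every hydrogen stays where it was.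

The double bonds change places as well. In the reactant they are C5-C2 and C9-C3, and in the product they are C2-C9 and C7-C3. The ring still has five carbons and two double bonds. How high is the barrier for this move of silicon?

Energies are electronic, at B3LYP-D3(BJ)/def2-SVP; the barrier is counted from the minimum at the reactant end of the path; each number in a solvent rests on single points at the gas-phase geometries and is set against the gas phase; 0.5 kcal/mol or less counts as about the same. In the calculation, the passage of Si4 from C7 to C5 has a barrier of 15.5 kcal/mol in the gas phase. The conductor-like model raises the barrier by 0.2 kcal/mol in acetonitrile and raises it by 0.1 kcal/mol in toluene: both count as about the same as in the gas phase. SMD raises the barrier by 0.3 kcal/mol in acetonitrile and raises it by 0.3 kcal/mol in toluene: both count as about the same as in the gas phase. Which of the two continuum models is used, the conductor-like one or SMD, moves the barrier by no more than 0.5 kcal/mol for either solvent. Charges are IAO charges. The labelled atoms are the silicon Si4 and the ring carbons C2, C3, C5, C7 and C9: at them Si4-C5 forms, Si4-C7 breaks, C7-C3 and C2-C9 each rise to a double bond, and C5-C2 and C9-C3 each drop to a single bond. The labelled atoms bear about as much charge, whatever its sign, at the transition state as at the reactant end of the path. In every 100 steps computed alike whose labelled atoms bear about as much charge, signs aside, at the transition state, acetonitrile in the conductor-like model lowers the barrier in 51, raises it in 16 and leaves it about the same in 33: this step belongs to the 33 with about the same barrier; in SMD acetonitrile leaves this step's barrier about the same.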